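Student: How high is the barrier when two hydrogens pass from `CCCN` to `C=NO`, and what does the transition state look like?

Let me begin with what the forecaster could see and what it could not. It had the drawn structures, the list of bonds that change, the level of theory and the medium. It had no energy, no length and no bond order from the calculation. The full reaction is `O[N:1]=[CH2:6].C[CH2:4][CH2:3]N>>O[NH:1][CH3:6].C/[CH:4]=[CH:3]/N`. To fix the names, partner A is `C[CH2:4][CH2:3]N`, which bears C3, C4, H3 and H4, and partner B is `[CH2:6]=[N:1]O`, which bears N1 and C6. On paper the bookkeeping is plain. H3 leaves C3 and goes to C6, so H3-C3 breaks and C6-H3 forms. H4 leaves C4 and goes to N1, so H4-C4 breaks and N1-H4 forms. The reacting atoms close a ring of six atoms at the transition state.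

From that picture the forecaster reasoned that both hydrogens would be in flight at once. It expected a costly climb, since two strong carbon-hydrogen bonds would have to be stretched before the new bonds could pay back. The forecaster thought that the amino group on C3 should weaken the bond to H3 and should stabilise the forming double bond. It reasoned that hydrogenating the carbon-nitrogen double bond should offset the cost of dehydrogenating the amine. The forecaster concluded that the two sides would lie close in energy, so that the transition state should be central. With H4 pictured midway between C4 and N1, both of its bonds were expected to stand between their equilibrium values and fully broken ones.

Now to the optimised saddle point, bond by bond. Start with the hydrogen that the length guesses concern, H4. Its old bond begins with H4-C4 measuring 1.10 Å at the reactant end of the path, and the saddle point has H4-C4 measuring 1.20 Å at the transition state. The forecast of 1.40 Å for H4-C4 was 0.20 Å too long. The new bond of the same hydrogen shows N1-H4 measuring 1.58 Å. For this distance, the forecast of 1.30 Å for N1-H4 was 0.28 Å too short.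

The other hydrogen, H3, gives a different set of lengths: the geometry has H3-C3 measuring 1.69 Å and C6-H3 measuring 1.21 Å. To put this in terms of bonding we need a convention: charges are IAO charges and bond orders are Wiberg bond orders in the IAO basis, at B3LYP-D3(BJ)/def2-SVP. On that scale H3-C3 stands at 76% of its change in bond order at the transition state, and C6-H3 stands at 74% of its change in bond order. For H4 the corresponding figures are these: H4-C4 stands at 30% of its change in bond order, and N1-H4 stands at 29% of its change in bond order. Over the whole ring, on average the four forming and breaking bonds stand at 52% of their change in bond order. Where the saddle point lies on the path: the blind forecast that the transition state would be central holds: the transition state is central.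

You also asked how high the barrier is. A word on how energies are quoted: barriers are counted from the separated molecules; unless something else is named they are given in electronic energy, in the gas phase, at ωB97M-V/def2-TZVP//B3LYP-D3(BJ)/def2-SVP. The geometry level itself yields a barrier of 37.2 kcal/mol in electronic energy above the separated molecules at B3LYP-D3(BJ)/def2-SVP in the gas phase. A second functional on the same geometries returns a barrier of 48.8 kcal/mol in electronic energy above the separated molecules at M06-2X/def2-TZVP//B3LYP-D3(BJ)/def2-SVP in the gas phase. The reference value for our purpose is a barrier of 49.6 kcal/mol in electronic energy above the separated molecules at ωB97M-V/def2-TZVP//B3LYP-D3(BJ)/def2-SVP in the gas phase. Against that number, the blind forecast of 44.0 kcal/mol for the barrier in electronic energy above the separated molecules at ωB97M-V/def2-TZVP//B3LYP-D3(BJ)/def2-SVP in the gas phase was 5.6 kcal/mol too low.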